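How far apart do the barriers of this step lie at two levels of theory on one set of geometries, where does the step stand among its class, and what is to be allowed for on a next step of that class? In `[H]/[N:4]=[C:9]([O:5]C)/[C:3](O)=[CH:8]/N>>C[O:5][CH:8](N)[C:3](O)=[C:9]=[NH:4]`, C9 bears the methoxy oxygen O5 and the imine nitrogen N4, while C8 bears a hydrogen and an amino group. The steps of one class all share one pattern of changing bonds between the same elements; in this step a carbon-oxygen bond forms, a carbon-oxygen bond breaks, a carbon-carbon single bond becomes a double bond and a carbon-carbon double bond becomes a single bond; the members are steps that start from one molecule, taken from two public data sets and computed anew. The sorting looks at the changing bonds and at which of them share an atom, at nothing beyond in the molecule; the members hold up to 10 non-hydrogen atoms. The reactant is an open chain running from N4 through C9 and C3 to C8 and on to the amino nitrogen. N4 bears one hydrogen, O5 bears a methyl group, and C3 bears a hydroxyl group and is joined to C8 by a double bond. C9 and C8 are both bonded to C3, so the methoxy group passes between two carbons that share a neighbour. C8-O5 forms and C9-O5 breaks, while C3-C8 drops to a single bond and C9-C3 rises to a double bond. At the saddle point, four of the five labelled atoms form a ring and the other labelled atom lies outside it. In the product, C8 bears the hydrogen, the amino group, O5 and C3 by four single bonds, and C9 has two neighbours, C3 and N4, each joined by a double bond. On geometries from B3LYP-D3(BJ)/def2-SVP throughout: electronic energies in the gas phase, with barriers from the minimum at the reactant end of the path. The barrier of this step: 68.9 kcal/mol at B3LYP/def2-SVP; 68.4 kcal/mol at B3LYP-D3(BJ)/def2-SVP; the move, -0.5 kcal/mol. Of its class 302 steps are computed alike: for them that move has a median of -0.4 kcal/mol, and eight of ten lie between -1.1 kcal/mol and +0.2 kcal/mol: this step lies inside that span. A small median move, -0.4 kcal/mol: the allowance is what to mind; for a next step computed alike expect the barrier at B3LYP-D3(BJ)/def2-SVP within 0.7 kcal/mol of its barrier at B3LYP/def2-SVP plus the class's median: in the class itself that held for eight of ten or more of the steps. For this step the sum of 68.9 kcal/mol and the median is 68.5 kcal/mol; the barrier at B3LYP-D3(BJ)/def2-SVP is 68.4 kcal/mol, 0.1 kcal/mol away, within the allowance; without the median the distance is 0.5 kcal/mol. The 302 steps counted include this step.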